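Read the reactant `C=[C:2](C)[C@@H:5](O)[CH2:1][CH:3]=O` as drawn. C5 is a carbinol carbon that carries the hydroxyl group. On one side it is bonded to C2, the substituted carbon of an isopropenyl group, which also bears a methyl group and a terminal methylene. On the other side it is bonded to the methylene C1, and C1 is bonded to the formyl carbon C3. The products are the enol `O[CH:5]=[CH2:1]` and the enal `C=[C:2](C)[CH:3]=O`. Comparing the two sides, C2-C3 forms, C5-C2 breaks, C1-C3 breaks, and C5-C1 rises to a double bond. The four reacting carbons make up a ring of four atoms at the transition state.

From the structures alone, the forecaster reasoned that a four-centre swap of two carbon-carbon single bonds has poor orbital overlap, so the barrier should be very high. It expected some relief from the hydroxyl lone pair, which could support positive character on C5. The forecaster argued that this oxygen should help C5-C2 to cleave, so that bond was expected to be strongly stretched. The forecaster pictured the formyl carbon as bridging between C1 and C2, so C1-C3 should be stretched to a smaller degree. By change in bond order, C5-C2 was expected to be further along than C1-C3.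

The energies are electronic energies at B3LYP-D3/TZVP in the gas phase, each side as the set optimised it, each molecule on its own: the energies and the saddle point come from the RGD1 data set, which assigned the saddle point to this reaction with a trained classifier and reports no path followed from it at a DFT level. Ours are the bond orders (Wiberg, IAO basis) and the IAO charges, at B3LYP-D3(BJ)/def2-SVP on the set's geometries.

How long are the three bonds at the saddle point? The optimised structure has 1.79 Å for C2-C3 and 2.24 Å for C5-C2 and 1.61 Å for C1-C3 at the transition state. For the bond next to the hydroxyl group, the forecast of 2.35 Å for C5-C2 was 0.11 Å too long, which counts as a hit. The forecast of 1.95 Å for C1-C3 was 0.34 Å too long.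

How far has each bond come? In bond-order terms, C5-C2 stands at 75% of its change in bond order, and C1-C3 stands at 18% of its change in bond order. The new bond is part of the same picture: C2-C3 stands at 62% of its change in bond order. Concerning the two breaking bonds, the blind forecast that C5-C2 would be further along than C1-C3 at the transition state holds: at the transition state, C5-C2 is further along than C1-C3. The enol bond appears as C5-C1 with a bond order of 1.10 at the transition state. Over the whole ring, the three forming and breaking bonds have made 51% of their change in bond order on average, and the saddle point is central.

How high is the climb? The calculation finds a 75.9 kcal/mol barrier above the reactant. On that height, the blind forecast of 95.0 kcal/mol for the barrier was 19.1 kcal/mol too high. Comparing the two sides yields a reaction energy of 16.4 kcal/mol. For the way back, enol and enal face a reverse barrier of 59.5 kcal/mol above the separate products.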